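What actually sits on the reacting atoms in `CCOC(=O)[C:3]#[N+:6][S-:2].Fc1ccc([CH:8]=[O:7])cc1>>CCOC(=O)[C:3]1=[N:6][S:2][C@H:8](c2ccc(F)cc2)[O:7]1`? C3 carries the ester group and is triply bonded to N6, which bears the positive formal charge. S2, bonded to N6, bears the negative one. On the other partner, C8 carries a hydrogen and a benzene ring with fluorine at the para position, and it is doubly bonded to O7. The step drawn here, read from left to right, is a 1,3-dipolar cycloaddition of a nitrile sulfide to a carbonyl group. Two bonds form, C3-O7 and S2-C8. O7-C8 drops to a single bond, and C3-N6, drawn triple in the reactant, is drawn double in the product. The product `CCOC(=O)C1=NS[C@H](c2ccc(F)cc2)O1` holds a five-membered ring.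

What has to be known before anyone quotes "the barrier"? How high does the saddle point stand? From which starting point is that height counted? What becomes of the figure when the method changes and the structures stay put? A number needs its terms, and here energies are given in electronic energy at ωB97M-V/def2-TZVP//B3LYP-D3(BJ)/def2-SVP in the gas phase and a barrier is counted from the separated molecules, unless something else is named. For this saddle point the calculation finds a 6.1 kcal/mol barrier at ωB97M-V/def2-TZVP//B3LYP-D3(BJ)/def2-SVP in the gas phase, in electronic energy, above the separated molecules.

Where else can the count start? The two partners also form a complex, a minimum of its own at the reactant end of the path. Taken from there, the same saddle point has a 13.8 kcal/mol barrier at ωB97M-V/def2-TZVP//B3LYP-D3(BJ)/def2-SVP in the gas phase, in electronic energy, above the complex of the two partners. And at the level that produced the geometries, how far apart do the two zeros lie? Counted from the complex of the two partners the barrier in electronic energy at B3LYP-D3(BJ)/def2-SVP in the gas phase is 10.3 kcal/mol higher than counted from the separated molecules. The depth of the complex is no sharp number here: in a double-zeta basis close partners borrow each other's basis functions, and that lowers both the complex and the transition state by a few kcal/mol against the separated molecules.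

Now the method itself: does the figure stay put when only the method is exchanged? On the geometries optimised at B3LYP-D3(BJ)/def2-SVP, the saddle point's and those of the minima on both sides, the barrier in electronic energy above the separated molecules in the gas phase comes to 2.6 kcal/mol at B3LYP-D3(BJ)/def2-SVP, 10.9 kcal/mol at B3LYP/6-31G(d), 4.5 kcal/mol at PBE0-D3(BJ)/def2-TZVP and 6.1 kcal/mol at ωB97M-V/def2-TZVP. Take each move on its own. In electronic energy in the gas phase, the change from B3LYP-D3(BJ)/def2-SVP to B3LYP/6-31G(d)//B3LYP-D3(BJ)/def2-SVP raises the barrier, counted from the separated molecules, by 8.3 kcal/mol. Likewise, in electronic energy in the gas phase, the change from B3LYP-D3(BJ)/def2-SVP to PBE0-D3(BJ)/def2-TZVP//B3LYP-D3(BJ)/def2-SVP raises the barrier, counted from the separated molecules, by 1.9 kcal/mol.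

Where does the step lead? The step shows a -17.7 kcal/mol reaction energy at B3LYP-D3(BJ)/def2-SVP in the gas phase, in electronic energy, between the minima at the two ends of the path. The path ends with a -30.0 kcal/mol reaction energy at ωB97M-V/def2-TZVP//B3LYP-D3(BJ)/def2-SVP in the gas phase, in electronic energy, between the minima at the two ends of the path.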